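`N#[C:6][O:7][C:5](O)=[CH2:9]`

What changes in this step, and what barrier does it have?

The ring of atoms in which the bonds change has four members at the saddle point, C5, O7, C6 and C9, and the step as drawn is `N#[C:6][O:7][C:5](O)=[CH2:9]>>N#[C:6][CH2:9][C:5](O)=[O:7]`. The steps classed with this one are steps that start from one molecule, taken from a public data set and computed anew; they share one pattern of bonds with it: a carbon-carbon bond forms, a carbon-oxygen bond breaks, a carbon-oxygen single bond becomes a double bond and a carbon-carbon double bond becomes a single bond. Membership goes by the changing bonds and by which of them share an atom, not by what else the molecule bears; the largest member has 10 non-hydrogen atoms.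

Let us read the reactant, `[CH2:9]=[C:5](O)[O:7][C:6]#N`, atom by atom. C5 is a carbon with three neighbours: a hydroxyl group, O7, and C9, to which it is joined by a double bond. C9 is a methylene end and bears two hydrogens. O7 links C5 to C6, the carbon of a cyano group, and C6 is triple-bonded to its nitrogen. As drawn, C6 and C9 share no bond; the chain from one to the other runs through O7 and C5.

Now the changes. C9-C6 forms, and O7-C6 breaks. C5-O7 rises to a double bond, and C5-C9 drops to a single bond. What is new in the product, `N#[C:6][CH2:9][C:5](=[O:7])O`, which is cyanoacetic acid, is this: C9 now bears the cyano group, and C5 bears O7 as a carbonyl oxygen beside its hydroxyl group.

The two barriers are taken from the minimum at the reactant end of the path; one level serves throughout, B3LYP-D3(BJ)/def2-SVP in the gas phase, for geometries and harmonic frequencies too; in this class one molecule passes through the saddle point. The energy that vibrations keep at absolute zero, the zero-point energy, differs between starting point and saddle point: that difference is added to the electronic barrier. With zero-point energy the barrier of this step reads 48.5 kcal/mol, in electronic energy 49.3 kcal/mol: they differ by the correction, -0.8 kcal/mol. Among 79 steps of this class the correction runs from -3.1 kcal/mol to -1.4 kcal/mol in four cases of five, with -2.3 kcal/mol as its median; the step told here lies over that range. Taking 2.3 kcal/mol off the electronic barrier of each of these steps gave the one with zero-point energy to within 0.9 kcal/mol in at least four cases in five: the margin to keep. Applied here the rule yields 47.0 kcal/mol, the calculation 48.5 kcal/mol; that leaves 1.5 kcal/mol, which is outside the margin.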